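Question: how high is the barrier of this step, and what exactly does that number count?

The step is drawn as `O=[N+]([O-])c1cccc([C@@H:5]([O:7][CH:6]=[CH2:1])[CH:3]=[CH2:9])c1>>O=[N+]([O-])c1cccc(/[CH:5]=[CH:3]\[CH2:9][CH2:1][CH:6]=[O:7])c1`. C5 carries the nitrophenyl group, the oxygen O7 and the alkene C3-C9. On its other side O7 is bonded to C6, the inner carbon of the alkene C1-C6. As drawn, C1-C9 forms and O7-C5 breaks. C6-O7 rises to a double bond and so does C5-C3, while C1-C6 and C3-C9 each drop to a single bond. At the saddle point these six atoms lie roughly as in the boat form of cyclohexane.

The step drawn here, read from left to right, is a Claisen-type [3,3]-sigmatropic rearrangement of an allyl vinyl or allyl aryl ether, sulfide or amine.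

The forecaster reasoned that the aryl group on C5 should stabilise the transition state by delocalising partial radical or cationic character at C5 and by conjugating with the new C5-C3 double bond. The nitro group should temper any benefit from positive character at C5. The boat should carry its own penalty from eclipsing and the flagpole interaction, and the aryl group was expected to add to that penalty. Overall the forecaster judged that these effects would roughly cancel. It reasoned that exchanging a carbon-oxygen single bond and a carbon-carbon double bond for a carbonyl and a carbon-carbon single bond should release energy. Conjugation of the new double bond with the aryl ring was expected to add to this release, and the cis alkene was expected to take a little back.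

For the answer, unless something else is named, barriers are counted from the reactant at its lowest located minimum and given in electronic energy, in the gas phase, at ωB97M-V/def2-TZVP//B3LYP-D3(BJ)/def2-SVP. The saddle point stands at a barrier of 36.6 kcal/mol above the reactant at its lowest located minimum, in electronic energy at ωB97M-V/def2-TZVP//B3LYP-D3(BJ)/def2-SVP in the gas phase. As to the climb itself, the blind forecast of 32.0 kcal/mol for the barrier in electronic energy above the reactant at its lowest located minimum at ωB97M-V/def2-TZVP//B3LYP-D3(BJ)/def2-SVP in the gas phase came out 4.6 kcal/mol too low.

Other kinds of energy give other numbers for this same saddle point. With zero-point energy included, the climb comes out as a barrier of 35.2 kcal/mol above the reactant at its lowest located minimum, in electronic energy with zero-point energy at ωB97M-V/def2-TZVP//B3LYP-D3(BJ)/def2-SVP in the gas phase. Next comes a barrier of 34.9 kcal/mol above the reactant at its lowest located minimum, in enthalpy at ωB97M-V/def2-TZVP//B3LYP-D3(BJ)/def2-SVP in the gas phase.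

The free energy of activation is the difference in free energy between the transition state and the reactant, and it is the quantity that enters the rate constant. The harmonic treatment yields a barrier of 36.0 kcal/mol above the reactant at its lowest located minimum, in free energy (harmonic, 1 atm) at ωB97M-V/def2-TZVP//B3LYP-D3(BJ)/def2-SVP in the gas phase. With the standard state switched, the same treatment yields a barrier of 36.0 kcal/mol above the reactant at its lowest located minimum, in free energy (harmonic, 1 M) at ωB97M-V/def2-TZVP//B3LYP-D3(BJ)/def2-SVP in the gas phase. Low modes treated after Grimme give a barrier of 35.8 kcal/mol above the reactant at its lowest located minimum, in free energy (low modes after Grimme, 1 atm) at ωB97M-V/def2-TZVP//B3LYP-D3(BJ)/def2-SVP in the gas phase. The switched standard state then gives a barrier of 35.8 kcal/mol above the reactant at its lowest located minimum, in free energy (low modes after Grimme, 1 M) at ωB97M-V/def2-TZVP//B3LYP-D3(BJ)/def2-SVP in the gas phase.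

The path itself starts from a minimum of its own, and from that point the calculation has a barrier of 31.9 kcal/mol above the minimum at the reactant end of the path, in electronic energy at ωB97M-V/def2-TZVP//B3LYP-D3(BJ)/def2-SVP in the gas phase.

The path ends with a reaction energy that comes to -20.4 kcal/mol between the minima at the two ends of the path, in electronic energy at ωB97M-V/def2-TZVP//B3LYP-D3(BJ)/def2-SVP in the gas phase. The step also carries a reaction energy that comes to -21.0 kcal/mol between the minima at the two ends of the path, in electronic energy at B3LYP-D3(BJ)/def2-SVP in the gas phase. The calculation adds a reaction energy that comes to -18.5 kcal/mol between the reactant and the product, each at its lowest located minimum, in electronic energy at ωB97M-V/def2-TZVP//B3LYP-D3(BJ)/def2-SVP in the gas phase. The blind forecast of -20.0 kcal/mol for the reaction energy in electronic energy between the reactant and the product, each at its lowest located minimum at ωB97M-V/def2-TZVP//B3LYP-D3(BJ)/def2-SVP in the gas phase came out 1.5 kcal/mol too low, which counts as a hit.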